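Look at which groups sit on and next to the reacting atoms, and read them off with me: `COC(=O)c1ccc(/[CH:5]=[CH:1]/[CH2:7][N:3]=[N+:6]=[N-:9])cc1>>COC(=O)c1ccc([C@@H:5]([CH:1]=[CH2:7])[N:9]=[N+:6]=[N-:3])cc1`.

The step drawn here, read from left to right, is a [3,3]-sigmatropic shift of an allylic azide (Winstein rearrangement).

What is the reactant? You have a benzene ring with two groups para to each other: a methyl ester, and a three-carbon chain that ends in an azide. Start at the ring and walk along the chain. C5 is the carbon bonded directly to the ring, and it carries one hydrogen. C1 carries one hydrogen too, and the double bond between C5 and C1 is drawn trans. C7 is a methylene carbon, joined to C1 by a single bond and to N3 of the azide. The azide runs N3, N6, N9: N6 bears the formal plus charge, the terminal N9 bears the formal minus charge, and N9 has no bond to carbon.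

Which bonds change? N9-C5 forms, a new carbon-nitrogen bond on the carbon attached to the ring. N3-C7 breaks. C7-C1 rises to a double bond, and C1-C5 drops to a single bond. And the azide? You see its three nitrogens keep their sequence, with N6 in the middle and its plus charge in place, and both links between nitrogens are drawn double on each side of the arrow. The ester and the benzene ring are drawn unchanged.

What is new in the product? C5 now bears four different groups: the ring, a hydrogen, C1 and N9, and it is drawn as a stereocentre with one configuration. C7 is now a methylene end of a vinyl group, and N3 is now the free end of the azide, with the formal minus charge.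

Electronic energies in the gas phase, barriers from the reactant at its lowest located minimum; both levels on geometries from B3LYP-D3(BJ)/def2-SVP.

-2.5 kcal/mol: by so much this step's barrier moves from B3LYP-D3(BJ)/def2-SVP, 25.7 kcal/mol, to B3LYP-D3(BJ)/def2-TZVP, 23.2 kcal/mol.

Over 54 steps of the class, computed alike, that change has a median of -2.3 kcal/mol; its middle eight tenths run from -2.6 kcal/mol to -1.6 kcal/mol: this step lies inside that span.

Add the class's median to a barrier at B3LYP-D3(BJ)/def2-SVP: in eight of ten or more of these steps the sum lay within 0.7 kcal/mol of the barrier at B3LYP-D3(BJ)/def2-TZVP; on a next step of the class allow for as much.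

For this step too the sum came within the allowance: 23.4 kcal/mol, 0.2 kcal/mol from its barrier at B3LYP-D3(BJ)/def2-TZVP; without the median added the miss is 2.5 kcal/mol; this step is one of the 54 steps counted.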